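In the diene `[CH2:1]=[CH:4][CH:5]=[CH2:2]` no substituent stands on any carbon: C1 and C2 are the two methylene ends, and C4 and C5 are the inner carbons, joined by a drawn single bond. The alkene `[CH2:9]=[CH:7]C(=O)OC` has two different ends. Its ester group sits on C7, while C9, the other carbon of the double bond, is a bare methylene end.

The labelled reaction is `[CH2:1]=[CH:4][CH:5]=[CH2:2].COC(=O)[CH:7]=[CH2:9]>>COC(=O)[C@@H:7]1[CH2:2][CH:5]=[CH:4][CH2:1][CH2:9]1`. Two bonds form, C1-C9 and C2-C7, and a ring of six atoms closes. In the same step C4-C5 rises to a double bond, C1-C4 drops to a single bond, C5-C2 drops to a single bond and C9-C7 drops to a single bond. The ester group ends up on C7, a ring carbon next to C2 and C9.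

Both paths start from the same two molecules and share this list of bonds. They go by the names endo and exo. The endo path leads to `COC(=O)[C@@H:7]1[CH2:2][CH:5]=[CH:4][CH2:1][CH2:9]1` and the exo path to `COC(=O)[C@H:7]1[CH2:2][CH:5]=[CH:4][CH2:1][CH2:9]1`, two drawings that are mirror images. The hand drawn is arbitrary, as each path gives both enantiomers.

The forecaster assumed that the paths would differ in where the ester group pointed. The forecaster reasoned that in the endo arrangement the carbonyl could reach over C4 and C5 and give a weak attraction. It thought that the same arrangement would carry a penalty from contact with the hydrogens on C1 and C2. The forecaster expected both effects to be small for a small, planar, rotatable ester group. The forecaster judged that the two effects would nearly cancel and that the two barriers would be essentially the same.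

What follows is electronic energy at ωB97M-V/def2-TZVP on geometries from B3LYP-D3(BJ)/def2-SVP in the gas phase wherever nothing else is named, with each barrier counted from the separated molecules. The blind forecast that the two barriers would come out about the same holds: the barrier in electronic energy above the separated molecules at ωB97M-V/def2-TZVP//B3LYP-D3(BJ)/def2-SVP in the gas phase on the exo path, 17.3 kcal/mol, and that on the endo path, 17.1 kcal/mol, are about the same.

In both transition states the ester carbonyl group is s-cis to the C9-C7 double bond, and the reacting atoms form a ring of six atoms in each. Attention turns to the two new bonds at these structures. For the endo arrangement, C1-C9 at the endo transition state, 2.12 Å, is shorter than C2-C7, 2.43 Å. For the exo arrangement, C1-C9 at the exo transition state, 2.12 Å, is shorter than C2-C7, 2.44 Å.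

By bond order is meant the Wiberg bond order in the IAO basis, at B3LYP-D3(BJ)/def2-SVP. Where on the path do the two structures stand? The transition state is early in both paths. Set beside each other, the two paths are about the same in the C1-C9 distance, the C2-C7 distance, the mean share of their change in bond order that the two forming bonds have made and the synchronicity, all at the transition state.

The energies now come back in. The barrier in electronic energy above the separated molecules at ωB97M-V/def2-TZVP//B3LYP-D3(BJ)/def2-SVP in the gas phase of the endo path and that of the exo path lie 0.2 kcal/mol apart, which counts as about the same. On that gap, the endo path and the exo path lie too close to name a winner.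

Both paths end at a ring as drawn, and the energies of the two products are the next pair to set side by side. The reaction energy in electronic energy between the separate, relaxed molecules of the two sides at ωB97M-V/def2-TZVP//B3LYP-D3(BJ)/def2-SVP in the gas phase on the exo path, -46.6 kcal/mol, and that on the endo path, -46.3 kcal/mol, are about the same. The small gap between the two enantiomers can only come from the conformers computed. One further pair of barriers remains. The barrier in electronic energy above the separated molecules at B3LYP-D3(BJ)/def2-SVP in the gas phase on the exo path, 10.9 kcal/mol, and that on the endo path, 10.4 kcal/mol, are about the same.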